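At the reactant end of the path, before any bond has started to change, I have a single molecule in front of me, and the drawing of the whole step tells me where it goes: `N#C[C:3]1=[C:7](C#N)[C@H:9]2[CH2:2][CH2:1][C@@H:10]1[CH:8]=[C:11]2c1ccccn1>>N#C[c:3]1[c:7](C#N)[cH:9][c:11](-c2ccccn2)[cH:8][cH:10]1.[CH2:2]=[CH2:1]`. As drawn, from left to right, this step is a retro-Diels-Alder loss of an alkene from a bicyclooctadiene to an arene.

Let me take the starting material apart atom by atom. C9 and C10 are the two bridgehead carbons, each carrying one hydrogen. Three bridges of two carbons run between them. Any two bridges make a six-membered ring with the bridgeheads, so the skeleton holds three such rings. One bridge is C2 and C1, two plain methylene groups. Another is C7 and C3, a carbon-carbon double bond with a cyano group on each carbon; C7 is bonded to C9, and C3 is bonded to C10. The remaining bridge is C11 and C8, also a double bond. C11 is bonded to C9 and carries a pyridyl group, attached through the ring carbon next to the pyridine nitrogen. C8 is bonded to C10 and carries a hydrogen.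

Now the bonds. C9-C2 breaks, and C10-C1 breaks in the same step. The two methylene carbons leave as the alkene `[CH2:2]=[CH2:1]`. C1-C2 rises to a double bond. The remaining six carbons, C3, C7, C9, C11, C8 and C10, already form a six-membered ring in the reactant, and that ring becomes the arene of `N#C[c:3]1[cH:10][cH:8][c:11](-c2ccccn2)[cH:9][c:7]1C#N`. Around it, C9-C7, C9-C11, C3-C10 and C10-C8, all four drawn as single bonds in the reactant, gain double-bond character. C7-C3 and C8-C11 are the two double bonds of the reactant, and in the product they are bonds of the arene ring like the other four. No hydrogen moves between carbons, and the pyridine ring changes no bond.

What stands at the reacting atoms? C2 and C1 bear hydrogens and nothing else. The bridgehead C9 has as neighbours C7, with its cyano group, and C11, with the pyridyl group. The bridgehead C10 has as neighbours C3, with its cyano group, and C8, with its hydrogen. In the product the two cyano groups stand on the neighbouring ring carbons C3 and C7, and C9 lies between C7 and the pyridyl-bearing C11.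

At B3LYP-D3(BJ)/def2-SVP in the gas phase: electronic energies, counted from the minimum at the reactant end of the path; a bond's progress is the share made of its change in Wiberg bond order between the path's two ends. The barrier comes to 30.6 kcal/mol, the reaction energy to +0.7 kcal/mol. The saddle point in numbers: C9-C2 2.08 Å (bond order 0.47) and C10-C1 2.16 Å (bond order 0.43). On the mean the two breaking bonds have come 53% of their way at the saddle point; the 43 steps of its class computed alike show a median of 50%, eight of ten between 49% and 50%: this step lies over the upper end of that span. Halved at the median of their reaction energies, -10.3 kcal/mol, these steps show a median of 49% at the saddle points of the more downhill half and of 50% in the other half: within a point of each other: in this class the two halves do not part; this step is of the less downhill half. From class to class: of the 87 classes computed alike, the third whose median reaction energies are the most downhill (-107.9 kcal/mol to -31.5 kcal/mol) has its classes' saddle points at a median of 27%, the middle third 39%, the third at the uphill end (-9.5 kcal/mol to +39.7 kcal/mol) 51%; this step's class, at -10.3 kcal/mol, is of the middle third; for related steps textbooks know this direction, the more downhill the earlier the saddle point, as the Hammond postulate. A next step of this step's class has one point to allow for around the class's median: eight of ten or more of its steps keep within that.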